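Which groups sit on or next to the reacting atoms in `C[C:1]1=[CH:6]C[CH:9]=[CH:7]1.C[CH:3]=[O:5]>>C[C:1]1=[CH:7][C@H:9]2C[C@@H:6]1[C@H:3](C)[O:5]2`?

The step drawn here, read from left to right, is a hetero-Diels-Alder reaction of a diene with a heterodienophile.

The diene is a five-membered carbon ring with the double bonds C1-C6 and C7-C9. Its ends, C6 and C9, each bear one hydrogen, and a methylene group links them. A methyl group sits on C1, next to C6, and C7, next to C9, bears a hydrogen. In the heterodienophile, C3 bears a methyl group and a hydrogen and is double-bonded to O5.

Which bonds change? Two bonds form: C6-C3 and C9-O5. C3-O5 drops to a single bond, C6-C1 drops to a single bond, C7-C9 drops to a single bond, and C1-C7 rises to a double bond.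

What is new in the product? A two-atom bridge of C3 and O5 spans C6 and C9, and C3, C6 and C9 are now stereocentres.

What shape has the saddle point? There the reacting atoms form a ring of six atoms, and the transition state is exo.

Both barriers count from the separated molecules, at B3LYP-D3(BJ)/def2-SVP, with geometries and harmonic frequencies of that level, as ideal gases at 298.15 K and 1 atm each; in this class two molecules meet at the saddle point.

A free energy of activation holds more than the electronic barrier: the changes in zero-point energy and thermal enthalpy, and the entropy change times minus the temperature.

This step has an electronic barrier of 17.9 kcal/mol; in free energy it stands at 33.1 kcal/mol: a correction of +15.2 kcal/mol.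

Two molecules become one unit at the saddle point, so free motion turns into vibration: the entropy term alone comes to +13.7 kcal/mol.

630 steps of the class are counted: their median correction is +15.1 kcal/mol, and four of five run from +14.2 kcal/mol to +15.9 kcal/mol; this step's correction lies inside that range.

The rule to carry over: electronic barrier plus 15.1 kcal/mol gives the barrier in free energy, within 0.9 kcal/mol for at least four in five counted steps.

Checked on this step itself: 33.0 kcal/mol from the rule, 33.1 kcal/mol from the calculation, a distance of 0.1 kcal/mol, inside the margin.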